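Five bonds have to be made or broken in `C/[CH:7]=[CH:9]\OC(F)(F)F.N#Cc1ccc([C:4](=[O:3])[O:2][OH:6])cc1>>C[C@@H:7]1[C@H:9](OC(F)(F)F)[O:6]1.N#Cc1ccc([C:4]([OH:3])=[O:2])cc1`: C7-O6, C9-O6 and H6-O3 form, while O6-H6 and O6-O2 break. The step drawn here, read from left to right, is an epoxidation of an alkene by a peracid (the Prilezhaev reaction). The alkene `C/[CH:7]=[CH:9]\OC(F)(F)F` has its double bond between C7 and C9. C7 bears a methyl group and one hydrogen; C9 bears a trifluoromethoxy group, joined through its oxygen, and one hydrogen. As drawn, the methyl and trifluoromethoxy groups stand cis across the double bond. The peracid `N#Cc1ccc([C:4](=[O:3])[O:2][OH:6])cc1` is a benzene ring with a cyano group para to the carbon that carries C4. In the peracid group, O3 is the carbonyl oxygen on C4, O2 is the peroxide oxygen bonded to C4, and O6 is the terminal peroxide oxygen, which bears H6. O6 is the atom that passes from the peracid to the alkene: it gives up its bonds to O2 and H6 and ends up bonded to both C7 and C9. C7-C9 drops to a single bond. The atoms C7, C9 and O6 then make up the three-membered ring of the epoxide `C[C@H:7]1[O:6][C@H:9]1OC(F)(F)F`, in which the methyl group remains on C7 and the trifluoromethoxy group remains on C9. H6 moves from O6 to O3 in the same step. O3, the carbonyl oxygen of the peracid, becomes the hydroxyl oxygen of the carboxylic acid `N#Cc1ccc([C:4](=[O:2])[OH:3])cc1`, and C4-O3 drops to a single bond. O2, a peroxide oxygen in the peracid, becomes the carbonyl oxygen of that acid, and O2-C4 rises to a double bond. Three bonds thus change order in addition to the five named at the outset: C7-C9, C4-O3 and O2-C4. The bonds to the methyl group, the trifluoromethoxy group and the cyano group stay as drawn on both sides of the reaction. A bond's progress is the share made of its change in Wiberg bond order from end to end of the path; the energies, electronic, in the gas phase, at B3LYP-D3(BJ)/def2-SVP, count from the complex of the two partners. The barrier comes to 17.8 kcal/mol, the reaction energy to -56.0 kcal/mol. At the saddle point C7-O6 measures 2.10 Å (bond order 0.30), C9-O6 measures 2.08 Å (bond order 0.27), H6-O3 measures 1.61 Å (bond order 0.16), O6-H6 measures 1.01 Å (bond order 0.71) and O6-O2 measures 1.83 Å (bond order 0.51). There the several forming and breaking bonds have come 26% of their way on the mean; in its class, 176 steps computed alike, the median is 27% and eight of ten lie between 23% and 31%: this step lies inside that span. These steps split at their median reaction energy, -53.6 kcal/mol: the more downhill half has its saddle points at a median of 27%, the other half at 29%: in this class the bonds have come less far at the saddle points of the more downhill steps; this step is of the more downhill half. Its class beside two others computed alike, in the order of their median reaction energies; each gives that median and the median of how far the bonds have come at the saddle points: this step's class, 176 steps: -53.6 kcal/mol, 27%; a hetero-Diels-Alder reaction of a heterodiene with an alkene, 153 steps: -28.7 kcal/mol, 36%; an ester pyrolysis (syn elimination of an acid from a carboxylic or carbonic ester), 68 steps: +9.2 kcal/mol, 53%. In this step's class the bonds have come within 4 points of the class's median in eight of ten or more of the steps: so much to allow for on a next step of the class; less far the more downhill that next step is.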